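How high is the barrier for this step, and what does its transition state look like?

On seeing the structures, the forecaster thought of one open chain that carries both reacting parts: `C1COC(/[CH:2]=[CH:6]/[CH:9]=[CH:7]/COC[CH:4]=[CH2:8])O1>>C1COC([C@@H:2]2[CH2:8][C@@H:4]3COC[C@@H:7]3[CH:9]=[CH:6]2)O1`.

The step drawn here, read from left to right, is an intramolecular Diels-Alder reaction.

Let us read the drawing slowly before any number enters. The diene is the run of carbons C2, C6, C9 and C7. C2 bears the acetal ring with its two oxygens. C7 is tied to C4 through a methylene, the ether oxygen and a second methylene. C4 and C8 make up the terminal vinyl group, and C8 is its unsubstituted end. Two bonds form, C7-C4 and C2-C8. C6-C2, C7-C9 and C4-C8 each drop to a single bond, and C9-C6 rises to a double bond. On the product side, a six-membered carbon ring is fused to a five-membered ring holding the ether oxygen.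

Now for what one would expect from the structures alone. The forecaster reasoned that neither partner was electronically activated. The forecaster judged the acetal to be only weakly donating. It reasoned that the barrier should resemble that of an unactivated reaction between hydrocarbons. The tether was thought to lower it somewhat by holding the reacting ends near each other. Twisting the diene out of planarity to let the tether close should raise it a little. For the lengths, the forecaster reasoned that C7-C4 should lag slightly because it joins two substituted carbons and is constrained by the tether. C2-C8 should be the shorter bond because C8 is the unsubstituted terminal carbon. With the pi system only partly reorganized, the transition state would sit centrally between reactant and product.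

Now to the calculation. The path runs in one stage. For the tethered bond, the optimised transition state has C7-C4 at 2.29 Å at the transition state. The forecast of 2.32 Å for C7-C4 came out 0.03 Å too long, which counts as a hit. For the bond to the vinyl end, the same structure shows C2-C8 at 2.22 Å. The forecast of 2.22 Å for C2-C8 came out exactly right, which counts as a hit. The finished rings have C7-C4 at 1.54 Å at the product end of the path and C2-C8 at 1.53 Å.

Lengths are one measure, and the electrons give another. By bond order is meant the Wiberg bond order in the IAO basis, by charge the IAO charge, at B3LYP-D3(BJ)/def2-SVP. The two new bonds appear as C7-C4 with a bond order of 0.31 at the transition state and C2-C8 with a bond order of 0.37. Within the diene stand C7-C9 with a bond order of 1.50, C6-C2 with a bond order of 1.47 and C9-C6 with a bond order of 1.38. The vinyl group has C4-C8 with a bond order of 1.54.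

Charges can be read atom by atom. The diene end bearing the acetal has C2 with a charge of -0.15 e at the reactant end of the path, then C2 with a charge of -0.11 e at the transition state. The tethered diene end has C7 with a charge of -0.14 e at the reactant end of the path, then C7 with a charge of -0.14 e at the transition state. The two vinyl carbons begin with C4 with a charge of -0.14 e at the reactant end of the path and C8 with a charge of -0.28 e. Their values in the saddle structure are C4 with a charge of -0.15 e at the transition state and C8 with a charge of -0.27 e.

How far along the path does that place the structure? C7-C4 stands at 31% of its change in bond order, and C2-C8 stands at 36% of its change in bond order. On average the two forming bonds stand at 34% of their change in bond order. The blind forecast that the transition state would be central does not hold: this is an early transition state.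

Now the energies. Energies are given in electronic energy at ωB97M-V/def2-TZVP//B3LYP-D3(BJ)/def2-SVP in the gas phase, unless something else is named, and a barrier is counted from the minimum at the reactant end of the path. Over the whole step the calculation reports a reaction energy of -45.1 kcal/mol in electronic energy between the minima at the two ends of the path at ωB97M-V/def2-TZVP//B3LYP-D3(BJ)/def2-SVP in the gas phase. As to the height of the climb, the barrier in electronic energy above the minimum at the reactant end of the path in the gas phase, always with the saddle point and the minima on both sides as optimised at B3LYP-D3(BJ)/def2-SVP, comes to 15.7 kcal/mol at B3LYP-D3(BJ)/def2-SVP, 20.3 kcal/mol at M06-2X/def2-TZVP, 21.2 kcal/mol at ωB97X-D/6-311+G(d,p), 22.0 kcal/mol at ωB97X-D/def2-TZVP and 20.6 kcal/mol at ωB97M-V/def2-TZVP. The blind forecast of 27.0 kcal/mol for the barrier in electronic energy above the minimum at the reactant end of the path at ωB97M-V/def2-TZVP//B3LYP-D3(BJ)/def2-SVP in the gas phase came out 6.4 kcal/mol too high.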